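All the forecaster had to go on was the drawing of the reaction, the list of bonds that change, and the method and medium of the calculation; it saw no energy, no length and no charge from that calculation. The reaction as drawn is `O=C(c1cc[c:7](-[c:5]2[n:4][o:2][c:8](=O)[o:6]2)o1)C(F)(F)F>>O=C(c1cc[c:7]([N:4]=[C:5]=[O:6])o1)C(F)(F)F.O=[C:8]=[O:2]`. The step drawn here, read from left to right, is a loss of carbon dioxide from a dioxazolone to an isocyanate (the Lossen type).

Read the left-hand structure the way a synthetic chemist would. The molecule has a five-membered ring attached to a furan. That ring is made up of C5, N4, O2, C8 and O6, and C8 also carries a carbonyl oxygen outside the ring. The ring hangs on the furan through C5, which is bonded to C7. The other carbon next to the furan oxygen carries the trifluoroacetyl group. Four bonds are marked: C7-N4 forms, while C7-C5, N4-O2 and C8-O6 break. So C7 moves from C5 over to N4, and C8 leaves with O2 as carbon dioxide, while N4, C5 and O6 stay on the furan as the isocyanate.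

The forecaster reasoned that N4-O2 would be the weakest link in the ring. From that it guessed a length for N4-O2 at the transition state. The forecaster thought the pull toward linear carbon dioxide would help C8-O6 to let go. It expected that bond to be stretched at the transition state and still close to a normal single bond. The forecaster argued that the transition state should sit midway along the path. It reasoned that the release of carbon dioxide would keep it from being late. The forecaster expected the barrier to come from a balance between the weak nitrogen-oxygen bond and the need to reorganise several bonds at once.

Now to the computed structures. Start with N4-O2. The computed path begins with N4-O2 at 1.40 Å at the reactant end of the path and arrives at N4-O2 at 1.89 Å at the transition state. The forecast of 1.95 Å for N4-O2 was 0.06 Å too long, which counts as a hit. For the other ring bond in question, the path runs from C8-O6 at 1.39 Å at the reactant end of the path to C8-O6 at 2.17 Å at the transition state. The forecast of 1.60 Å for C8-O6 was 0.57 Å too short.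

Then the carbon that moves. At C7 the old bond shows C7-C5 at 1.44 Å at the reactant end of the path and C7-C5 at 1.50 Å at the transition state. The new bond stands at C7-N4 at 2.12 Å and ends as C7-N4 at 1.36 Å at the product end of the path.

Bond orders and charges come next, and the bond orders are of Wiberg's kind, in the IAO basis and the charges are IAO charges, at B3LYP-D3(BJ)/def2-SVP. The two stretched ring bonds carry an N4-O2 bond order of 0.38 at the transition state and a C8-O6 bond order of 0.18. N4-O2 has made 62% of its change in bond order, and C8-O6 has made 82% of its change in bond order. The bonds at C7 carry a C7-N4 bond order of 0.16 and a C7-C5 bond order of 0.88. C7-N4 has made 14% of its change in bond order, and C7-C5 has made 18% of its change in bond order.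

In the products, C5-O6 and O2-C8 are drawn double. Those bonds carry a C5-O6 bond order of 1.52 at the transition state and an O2-C8 bond order of 1.66. On the oxygen that stays with the isocyanate, the path runs from -0.28 e on O6 at the reactant end of the path to -0.46 e on O6 at the transition state. On the oxygen that leaves with C8, it runs from -0.20 e on O2 at the reactant end of the path to -0.28 e on O2 at the transition state.

Where does that put the saddle point as a whole? The four forming and breaking bonds have made 44% of their change in bond order on average. The blind forecast that the transition state would be central holds: the saddle point is central. Along the path the bonds change in one stage. Within that path, along the path N4-O2 changes before C7-C5, and along the path C8-O6 changes before C7-C5.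

That leaves the energy. Unless something else is named, barriers are counted from the reactant at its lowest located minimum and given in free energy (low modes after Grimme, 1 M), in the gas phase, at ωB97M-V/def2-TZVP//B3LYP-D3(BJ)/def2-SVP. For the step as drawn, the calculation gives a reaction energy of -56.1 kcal/mol at ωB97M-V/def2-TZVP//B3LYP-D3(BJ)/def2-SVP in the gas phase, in free energy (low modes after Grimme, 1 M), between the separate, relaxed molecules of the two sides. To get there the molecule must cross a 39.8 kcal/mol barrier at ωB97M-V/def2-TZVP//B3LYP-D3(BJ)/def2-SVP in the gas phase, in free energy (low modes after Grimme, 1 M), above the reactant at its lowest located minimum. The blind forecast of 31.0 kcal/mol for the barrier in free energy (low modes after Grimme, 1 M) above the reactant at its lowest located minimum at ωB97M-V/def2-TZVP//B3LYP-D3(BJ)/def2-SVP in the gas phase was 8.8 kcal/mol too low.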